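`O=c1o[c:1](C(F)(F)F)[cH:4][cH:8][cH:2]1.CO[C:6]#[CH:7]`

One group changes and nothing else: the trifluoromethyl group on C1 of `O=c1[cH:2][cH:8][cH:4][c:1](C(F)(F)F)o1` is replaced by the methyl group on C1 of `Cc1cccc(=O)o1`. The partner in both reactions is the same alkyne, `C#COC`. With the atoms labelled, the trifluoromethyl reaction reads `O=c1o[c:1](C(F)(F)F)[cH:4][cH:8][cH:2]1.CO[C:6]#[CH:7]>>CO[C:6]1=[CH:7][C@@:1]2(C(F)(F)F)OC(=O)[C@@H:2]1[CH:8]=[CH:4]2`, and the methyl reaction is drawn the same way, `C[c:1]1oc(=O)[cH:2][cH:8][cH:4]1.CO[C:6]#[CH:7]>>CO[C:6]1=[CH:7][C@:1]2(C)OC(=O)[C@H:2]1[CH:8]=[CH:4]2`.

Two bonds form in this step. C1-C7 joins the ring carbon that carries the group to the terminal carbon of the alkyne, and C2-C6 joins the ring carbon next to the carbonyl to the alkyne carbon that carries the methoxy group. Three bonds separate C1 from C2 either way round the ring, so the new two-carbon link spans the ring from side to side. Inside the ring, C4-C1 drops to a single bond, C2-C8 drops to a single bond, and C8-C4 rises to a double bond; in the alkyne, C6-C7 drops from a triple to a double bond. The swapped group sits directly on C1, an atom that gains a bond, while C2 lies across the ring from it.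

What does the swap do to the height of the barrier? Does C1-C7 stand at a different distance at the transition state when the group on C1 is different? Does C2-C6, on the other side of the ring, feel the swap as well? And where does the step end in each case?

Before any number, the ground rules: read every energy as electronic energy at ωB97M-V/def2-TZVP on geometries from B3LYP-D3(BJ)/def2-SVP in the gas phase unless the sentence names something else, and every barrier as measured from the separated molecules. For the barrier, from the trifluoromethyl member to the methyl member the barrier in electronic energy above the separated molecules at ωB97M-V/def2-TZVP//B3LYP-D3(BJ)/def2-SVP in the gas phase goes up by 2.0 kcal/mol, from 20.7 kcal/mol to 22.7 kcal/mol.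

Now to the transition states themselves, taken bond by bond. By bond order is meant the Wiberg bond order in the IAO basis, at B3LYP-D3(BJ)/def2-SVP. The swap sits on C1, and the bond to ask about next is C1-C7. At that bond, C1-C7 at the transition state of the trifluoromethyl member, 2.17 Å, is shorter than that bond at the transition state of the methyl member, 2.24 Å. Across the ring, the other new bond gives a reading of its own: C2-C6 at the transition state of the methyl member, 2.26 Å, is shorter than that bond at the transition state of the trifluoromethyl member, 2.36 Å.

How do the two new bonds stand beside each other within each structure? Here, C2-C6 at the transition state of the trifluoromethyl member, 2.36 Å, is longer than C1-C7, 2.17 Å. For the other structure of the pair, C2-C6 at the transition state of the methyl member, 2.26 Å, and C1-C7, 2.24 Å, are about the same, and C1-C7 and C2-C6 are about equally far along at the transition state of the methyl member.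

How far has each reaction come at this point? The transition state is early in both members. On how evenly the two bonds change, the two members are about the same in the share of its change in bond order that C2-C6 has made and the share of its change in bond order that C1-C7 has made, all at the transition state.

At the end of the path, with both new bonds in place in the product, the reaction energy in electronic energy between the separate, relaxed molecules of the two sides at ωB97M-V/def2-TZVP//B3LYP-D3(BJ)/def2-SVP in the gas phase for the trifluoromethyl member, -53.2 kcal/mol, is lower than that for the methyl member, -48.5 kcal/mol.

The method behind the geometries gives its own reading of the two barriers: the barrier in electronic energy above the separated molecules at B3LYP-D3(BJ)/def2-SVP in the gas phase for the methyl member, 19.2 kcal/mol, is higher than that for the trifluoromethyl member, 16.8 kcal/mol.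

And the distance at C1, does it go along with the barrier in this pair?

In this pair the lower barrier in electronic energy above the separated molecules at ωB97M-V/def2-TZVP//B3LYP-D3(BJ)/def2-SVP in the gas phase goes with the shorter C1-C7 distance at the transition state.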